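Let us put the step on the board, `CC(=O)/[CH:4]=[N+:3](/C)[O-:6].CC(=O)OC[C:7]#[C:1]C>>CC(=O)OC[C:7]1=[C:1](C)[O:6][N:3](C)[C@H:4]1C(C)=O`, and begin with what sits on or next to the reacting atoms. C4 bears a hydrogen and an acetyl group and is joined to N3, which bears a methyl group and O6. In the other partner, C7 bears an acetoxymethyl group and C1 bears a methyl group. As drawn, from left to right, this step is a 1,3-dipolar cycloaddition of a nitrone to an alkyne.

Two bonds form, C4-C7 and O6-C1. C4-N3, drawn double on the left, drops to a single bond. C7-C1, a triple bond on the left, stands as a double bond on the right. The product ring holds five atoms: C4, C7, C1, O6 and N3.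

The saddle point and the minima on both sides were optimised at B3LYP-D3(BJ)/def2-SVP in the gas phase, and every other level we discuss is a single point on those structures. At the saddle point the reacting atoms form a ring of five atoms, and the carbonyl group on C4 is s-trans: its oxygen lies on the side of its bond to C4 away from the double bond C4-N3.

How high does this saddle point stand above the two molecules? How far does that number differ from one level to the next on these same structures? And what of the reaction energy?

The setting, unless another is named: electronic energy, B3LYP-D3(BJ)/def2-SVP, the gas phase, with a barrier measured from the separated molecules. Our starting level gives a barrier of 4.7 kcal/mol at B3LYP-D3(BJ)/def2-SVP in the gas phase, in electronic energy, above the separated molecules. For the whole step we have a -52.4 kcal/mol reaction energy at B3LYP-D3(BJ)/def2-SVP in the gas phase, in electronic energy, between the separate, relaxed molecules of the two sides.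

Two other levels use the basis set of the geometry, and we take them in turn. The first of the pair comes out at a barrier of 15.5 kcal/mol at B3LYP/def2-SVP//B3LYP-D3(BJ)/def2-SVP in the gas phase, in electronic energy, above the separated molecules. Its figure for the whole step is a -42.8 kcal/mol reaction energy at B3LYP/def2-SVP//B3LYP-D3(BJ)/def2-SVP in the gas phase, in electronic energy, between the separate, relaxed molecules of the two sides. Set against B3LYP-D3(BJ)/def2-SVP, B3LYP/def2-SVP//B3LYP-D3(BJ)/def2-SVP raises the barrier, counted from the separated molecules, by 10.8 kcal/mol; both barriers are in electronic energy in the gas phase.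

The second of the pair gives a barrier of 3.7 kcal/mol at PBE0-D3(BJ)/def2-SVP//B3LYP-D3(BJ)/def2-SVP in the gas phase, in electronic energy, above the separated molecules. The whole step stands at a -59.6 kcal/mol reaction energy at PBE0-D3(BJ)/def2-SVP//B3LYP-D3(BJ)/def2-SVP in the gas phase, in electronic energy, between the separate, relaxed molecules of the two sides. Set against B3LYP-D3(BJ)/def2-SVP, PBE0-D3(BJ)/def2-SVP//B3LYP-D3(BJ)/def2-SVP moves the barrier, counted from the separated molecules, by 1.0 kcal/mol: the two values count as about the same; both barriers are in electronic energy in the gas phase.

Next we take one functional with two basis sets, M06-2X/6-31G(d) and then M06-2X/6-311+G(d,p). With the first basis set we arrive at a barrier of 6.0 kcal/mol at M06-2X/6-31G(d)//B3LYP-D3(BJ)/def2-SVP in the gas phase, in electronic energy, above the separated molecules. For the whole step the entry is a -58.7 kcal/mol reaction energy at M06-2X/6-31G(d)//B3LYP-D3(BJ)/def2-SVP in the gas phase, in electronic energy, between the separate, relaxed molecules of the two sides. Set against B3LYP-D3(BJ)/def2-SVP, M06-2X/6-31G(d)//B3LYP-D3(BJ)/def2-SVP raises the barrier, counted from the separated molecules, by 1.3 kcal/mol; both barriers are in electronic energy in the gas phase.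

The second basis set yields a barrier of 8.5 kcal/mol at M06-2X/6-311+G(d,p)//B3LYP-D3(BJ)/def2-SVP in the gas phase, in electronic energy, above the separated molecules. Across the step we now write a -53.6 kcal/mol reaction energy at M06-2X/6-311+G(d,p)//B3LYP-D3(BJ)/def2-SVP in the gas phase, in electronic energy, between the separate, relaxed molecules of the two sides. Set against B3LYP-D3(BJ)/def2-SVP, M06-2X/6-311+G(d,p)//B3LYP-D3(BJ)/def2-SVP raises the barrier, counted from the separated molecules, by 3.8 kcal/mol; both barriers are in electronic energy in the gas phase.

One level remains on the board, ωB97X-D/6-311+G(d,p), with that same basis set under another functional. Here the saddle point stands at a barrier of 10.6 kcal/mol at ωB97X-D/6-311+G(d,p)//B3LYP-D3(BJ)/def2-SVP in the gas phase, in electronic energy, above the separated molecules. The two sides of the step are separated by a -53.0 kcal/mol reaction energy at ωB97X-D/6-311+G(d,p)//B3LYP-D3(BJ)/def2-SVP in the gas phase, in electronic energy, between the separate, relaxed molecules of the two sides. Set against B3LYP-D3(BJ)/def2-SVP, ωB97X-D/6-311+G(d,p)//B3LYP-D3(BJ)/def2-SVP raises the barrier, counted from the separated molecules, by 5.9 kcal/mol; both barriers are in electronic energy in the gas phase.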